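`C[SiH:1](C)[CH2:3][C:2](c1ccc(C#N)cc1)=[O:4]`

Which groups sit on the reacting atoms as drawn? Silicon, Si1, carries two methyl groups and one hydrogen, and its remaining bond runs to the methylene carbon C3, which stands next to the carbonyl carbon C2: `C[SiH:1](C)[CH2:3][C:2](c1ccc(C#N)cc1)=[O:4]>>C[SiH:1](C)[O:4][C:2](c1ccc(C#N)cc1)=[CH2:3]`. The step drawn here, read from left to right, is a 1,3-shift of a silyl group from carbon to oxygen.

What is the reactant? It is a ketone, `C[SiH:1](C)[CH2:3][C:2](=[O:4])c1ccc(C#N)cc1`. The carbonyl carbon C2 bears O4 through a double bond, C3 through a single bond, and a benzene ring of six carbons. That ring carries a cyano group at the para position to C2. C3 bears two hydrogens, with Si1 on one side and C2 on the other. O4 is bonded to C2 alone. The four atoms Si1, C3, C2 and O4 form an open chain in this order.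

Which bonds change between the two structures? Si1-O4 forms and Si1-C3 breaks. C3-C2 rises to a double bond, and C2-O4 drops to a single bond. The methyl groups and the hydrogen on Si1 keep their places, and the benzene ring and its cyano group stay as drawn.

What is new in the product? It is a silyl enol ether, `[CH2:3]=[C:2]([O:4][SiH:1](C)C)c1ccc(C#N)cc1`. O4 now links Si1 to C2, and C3 has become a methylene end, bound to C2 by the new double bond.

On geometries from B3LYP-D3(BJ)/def2-SVP throughout: electronic energies in the gas phase, with barriers from the reactant at its lowest located minimum. This step's barrier is 33.7 kcal/mol at B3LYP-D3(BJ)/def2-SVP and 32.1 kcal/mol at B3LYP-D3(BJ)/def2-TZVP: it moves by -1.6 kcal/mol. Over 118 steps of the class, computed alike, that change has a median of -1.6 kcal/mol; its middle eight tenths run from -2.1 kcal/mol to -1.2 kcal/mol: this step lies inside that span. A next step of this class computed alike: its barrier at B3LYP-D3(BJ)/def2-SVP plus the class's median, give or take 0.5 kcal/mol, is what to expect at B3LYP-D3(BJ)/def2-TZVP: it held in eight of ten or more of these steps. For this step too the sum came within the allowance: 32.1 kcal/mol, 0.0 kcal/mol from its barrier at B3LYP-D3(BJ)/def2-TZVP; with nothing added the two barriers lie 1.6 kcal/mol apart; this step is one of the 118 steps counted.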